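The forecaster could see the structures, the bonds that change, the level and the medium. It could see no number of the calculation. I start from the same place, with the drawing.

I write the step down: `O=[N+]([O-])c1cccc(/[CH:5]=[CH:3]\[O:4][CH2:8][C:1]#[CH:7])c1>>O=[N+]([O-])c1cccc([C@H:5]([CH:7]=[C:1]=[CH2:8])[CH:3]=[O:4])c1`. As drawn, from left to right, this step is a propargyl Claisen-type [3,3]-sigmatropic rearrangement to an allene.

Now I read the atoms. C5 carries a benzene ring with a nitro group in the meta position. C5 is double-bonded to C3. C3 is bonded to O4, O4 to C8 and C8 to C1, and C1 is triple-bonded to C7. That makes a chain of six atoms with C5 and C7 at its ends. C5-C7 forms and O4-C8 breaks. C3-O4 rises to a double bond and C5-C3 drops to a single bond. C8-C1 gains double-bond character, and C1-C7 goes from triple to double. The product has an aldehyde at C3 and an allene across C7, C1 and C8, all hanging on C5.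

Now the forecaster's side. The forecaster expected the breaking of the carbon-oxygen bond to govern the barrier. The forecaster reasoned that the aryl group on C5 should stabilize partial positive character at that carbon, a polarity that is probably mistaken, since C5 is the electron-rich end of the enol ether. On that premise, it expected the meta nitro group to disfavour the positive character slightly. The forecaster judged that the barrier should come close to that of an aliphatic relative and be slightly lowered by the benzylic stabilization. The forecaster expected O4-C8 to be clearly stretched at the transition state. It expected C5-C7 to stay long there. It reasoned that bond breaking and bond making should be balanced and that the carbonyl and the allene should be only partly formed. The forecaster concluded that the transition state would be central.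

I take the height of the path next. I fix the terms: unless something else is named, an energy here is an electronic energy at ωB97X-D/def2-TZVP on geometries from B3LYP-D3(BJ)/def2-SVP in the gas phase, and a barrier is counted from the minimum at the reactant end of the path. The calculation gives a barrier in electronic energy above the minimum at the reactant end of the path at ωB97X-D/def2-TZVP//B3LYP-D3(BJ)/def2-SVP in the gas phase that comes to 34.2 kcal/mol. The blind forecast of 29.0 kcal/mol for the barrier in electronic energy above the minimum at the reactant end of the path at ωB97X-D/def2-TZVP//B3LYP-D3(BJ)/def2-SVP in the gas phase lies 5.2 kcal/mol under the calculated value. The overall balance of the step is a reaction energy in electronic energy between the minima at the two ends of the path at ωB97X-D/def2-TZVP//B3LYP-D3(BJ)/def2-SVP in the gas phase that comes to -19.3 kcal/mol.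

Now the geometry. I begin with the new bond. Its target is a C5-C7 distance of 1.52 Å at the product end of the path. The optimised structure has a C5-C7 distance of 2.36 Å at the transition state. The forecast of 2.25 Å for C5-C7 is 0.11 Å shorter than the calculated value and counts as a hit.

Then the breaking bond. It starts from an O4-C8 distance of 1.42 Å at the reactant end of the path. The computed saddle point has an O4-C8 distance of 1.92 Å at the transition state. The forecast of 1.95 Å for O4-C8 is 0.03 Å longer than the calculated value and counts as a hit.

I want to see the motion itself. The structure carries a single imaginary frequency of 413i cm-1. C5-C7 makes up 49% of the stretching of the two forming and breaking bonds in the imaginary mode, and O4-C8 makes up 51% of the stretching of the two forming and breaking bonds in the imaginary mode.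

I turn to the electrons. One convention comes in here: charges are IAO charges and bond orders are Wiberg bond orders in the IAO basis, at B3LYP-D3(BJ)/def2-SVP. The charges on the breaking bond start with O4 with a charge of -0.32 e at the reactant end of the path and C8 with a charge of -0.05 e. They continue with O4 with a charge of -0.41 e at the transition state and C8 with a charge of -0.14 e.

Now the bond orders. The forming bond and the breaking bond show a C5-C7 bond order of 0.25 and an O4-C8 bond order of 0.43. The rest of the chain has a C3-O4 bond order of 1.40 and a C5-C3 bond order of 1.45. Its alkyne side has a C8-C1 bond order of 1.40 and a C1-C7 bond order of 2.48.

How far have the two main bonds come? C5-C7 stands at 26% of its change in bond order. O4-C8 stands at 54% of its change in bond order. At the transition state, C5-C7 is less advanced than O4-C8. The forecaster expected a balance, but by bond order the breaking runs ahead of the making. Along the path O4-C8 changes before C5-C7. Along the path the bonds change in one stage. The pair has a synchronicity of 0.65 at the transition state. On average the two forming and breaking bonds stand at 40% of their change in bond order at the transition state. The blind forecast that the transition state would be central does not hold: this is an early transition state.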